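`C[C:8](=O)[O:2]/[CH:7]=[CH:5]\[CH:1]=[N:9]\C(F)(F)F>>C[C:8](=O)[N:9](C(F)(F)F)/[CH:1]=[CH:5]\[CH:7]=[O:2]`

`C[C:8](=O)[O:2]/[CH:7]=[CH:5]\[CH:1]=[N:9]\c1cccc(Cl)c1>>C[C:8](=O)[N:9](c1cccc(Cl)c1)/[CH:1]=[CH:5]\[CH:7]=[O:2]`

The two reactions drawn here belong to one class: read from left to right, each is a 1,5-shift of an acyl group from oxygen to nitrogen.

In both the trifluoromethyl member and the 3-chlorophenyl member, the reactant holds the same five-atom chain: O2 is bound to C7, C7 is joined by a double bond to C5, C5 is bound to C1, and C1 is joined by a double bond to N9. An acetyl group sits on O2 through its carbonyl carbon, C8. Each reactant is an ester at one end of the chain and an imine at the other. In both reactions the new bond N9-C8 forms and O2-C8 breaks. Along the chain the drawn bonds change places: N9-C1 drops to a single bond, C1-C5 rises to a double bond, C5-C7 drops to a single bond, and C7-O2 rises to a double bond. The one group that differs is the substituent on N9, an atom that gains a bond in the reaction. The trifluoromethyl member has there a carbon bearing three fluorine atoms; the 3-chlorophenyl member has a benzene ring, bound to N9 through one ring carbon, with chlorine meta to that carbon. Each product is an amide at N9, which bears the acetyl group and the varied group, and an aldehyde at C7.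

The zero of both barriers is the reactant at its lowest located minimum; two barriers that lie 1.0 kcal/mol or less apart count as too close to call; every barrier below is computed at B3LYP-D3(BJ)/def2-SVP in the gas phase; the geometries come from B3LYP-D3(BJ)/def2-SVP for both kinds of energy, the harmonic frequencies from the same level; the free energies are for 298.15 K, each molecule taken as an ideal gas at 1 atm.

In electronic energy one finds a barrier of 15.9 kcal/mol for the trifluoromethyl member and of 13.4 kcal/mol for the 3-chlorophenyl member; between the two lies a gap of 2.5 kcal/mol, the 3-chlorophenyl member being the lower.

In free energy the barrier is 17.8 kcal/mol for the trifluoromethyl member and 15.6 kcal/mol for the 3-chlorophenyl member: the two lie 2.2 kcal/mol apart, and the 3-chlorophenyl member has the lower barrier.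

Between electronic energy and free energy the two barriers move by +1.9 kcal/mol (the trifluoromethyl member) and +2.2 kcal/mol (the 3-chlorophenyl member); with its sign, as the 3-chlorophenyl member's barrier less the trifluoromethyl member's, the gap reads -2.5 kcal/mol and then -2.2 kcal/mol: a move of 0.3 kcal/mol.

Across 171 counted pairs of 150 reactions in this class, barriers move by 2.2 kcal/mol in the median, gaps by 0.4 kcal/mol, each taken without its sign; in eight of ten pairs the gap moves by 1.0 kcal/mol at most; 103 of the pairs have a gap that is called in electronic energy: in free energy the order is kept in 92 of these, turned round in none and too close to call in 11; the count takes in this pair too.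

As for a further pair of this class, what the gap is in electronic energy serves as the estimate in free energy, and eight of ten stay within 1.0 kcal/mol of that; the barriers themselves move at least twice as far: 2.2 kcal/mol in the median against 0.4 kcal/mol; none of these numbers says how accurate the harmonic treatment is.

This pair's own move of the gap, 0.3 kcal/mol, lies within the 1.0 kcal/mol that covers eight cases of ten; the pair's order holds: the 3-chlorophenyl member has the lower barrier in electronic energy and in free energy.

How often such an estimate holds was counted on some computed cases of the class; for further cases it may hold less often.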